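`Br[c:3]1o[cH:5][cH:6][cH:1]1.COC(=O)C[CH:7]=[O:9]`

At the transition state the reacting atoms form a ring of six atoms, C3, C1, C6 and C5 from one molecule and C7 and O9 from the other, and the step that closes it is drawn as `Br[c:3]1o[cH:5][cH:6][cH:1]1.COC(=O)C[CH:7]=[O:9]>>COC(=O)C[C@H:7]1[C@@H:5]2O[C@@:3](Br)([CH:1]=[CH:6]2)[O:9]1`. The step drawn here, read from left to right, is a hetero-Diels-Alder reaction of a diene with a heterodienophile.

What can be read from the structures alone? In `Br[c:3]1[cH:1][cH:6][cH:5]o1` the bromine stands on C3, and C3 and C5 are the two carbons bonded to the ring oxygen. In `COC(=O)C[CH:7]=[O:9]` the carbon C7 carries a double bond to O9, and the ester group lies two bonds away from C7. Two bonds form, C5-C7 and C3-O9. C7-O9 drops to a single bond, and so do C1-C3 and C5-C6, while C6-C1 rises to a double bond. In the product `COC(=O)C[C@@H:7]1[O:9][C@:3]2(Br)[CH:1]=[CH:6][C@H:5]1O2` the carbon C3 holds the bromine and two oxygens.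

None of this gives an energy, and three things remain open. How high is the barrier? What sign has the reaction energy? How far do both numbers depend on the level of theory?

The saddle point and the minima on both sides were optimised at B3LYP-D3(BJ)/def2-SVP, and each other level here is a single point on those structures. For the energies, unless something else is named, an energy here is an electronic energy at B3LYP-D3(BJ)/def2-SVP in the gas phase and a barrier is counted from the separated molecules. The optimising level itself gives a barrier that comes to 19.8 kcal/mol in electronic energy above the separated molecules at B3LYP-D3(BJ)/def2-SVP in the gas phase. For the whole step it gives a reaction energy of 1.8 kcal/mol in electronic energy between the separate, relaxed molecules of the two sides at B3LYP-D3(BJ)/def2-SVP in the gas phase.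

What happens when the basis set is exchanged? The calculation now yields a barrier that comes to 18.0 kcal/mol in electronic energy above the separated molecules at B3LYP-D3(BJ)/6-31G(d)//B3LYP-D3(BJ)/def2-SVP in the gas phase. The step itself has a reaction energy of -0.9 kcal/mol in electronic energy between the separate, relaxed molecules of the two sides at B3LYP-D3(BJ)/6-31G(d)//B3LYP-D3(BJ)/def2-SVP in the gas phase. How large is the shift in the barrier? From B3LYP-D3(BJ)/def2-SVP to B3LYP-D3(BJ)/6-31G(d)//B3LYP-D3(BJ)/def2-SVP the barrier, counted from the separated molecules, falls by 1.8 kcal/mol; both barriers are in electronic energy in the gas phase.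

One further level remains, with another functional and another basis set. Its single points yield a barrier that comes to 24.9 kcal/mol in electronic energy above the separated molecules at ωB97X-D/def2-TZVP//B3LYP-D3(BJ)/def2-SVP in the gas phase. For the step they yield a reaction energy of 2.1 kcal/mol in electronic energy between the separate, relaxed molecules of the two sides at ωB97X-D/def2-TZVP//B3LYP-D3(BJ)/def2-SVP in the gas phase. And the shift in the barrier this time? From B3LYP-D3(BJ)/def2-SVP to ωB97X-D/def2-TZVP//B3LYP-D3(BJ)/def2-SVP the barrier, counted from the separated molecules, rises by 5.1 kcal/mol; both barriers are in electronic energy in the gas phase. Outside that comparison, for steps much like this one the more reliable ωB97M-V/def2-TZVP puts the reaction energy about 5 kcal/mol lower than ωB97X-D/def2-TZVP does, which would make it about -3 kcal/mol for this step. In electronic energy the step is therefore downhill, not uphill.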